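What can be read off the drawings alone? The three-atom partner `[H]/[N:4]=[NH+:5]\[CH-:2]O` has a hydroxyl group on C2, the carbon drawn with the negative charge. Next to C2 stands N5, which carries the positive charge and one hydrogen, and N5 is doubly bonded to the terminal N4, which also bears one hydrogen. The other partner, `C[C:1]#[CH:3]`, is an alkyne. Its C1 carries a methyl group, and its C3 carries only a hydrogen.

The product `C[C:1]1=[CH:3][CH:2](O)[NH:5][NH:4]1` is a ring of five atoms. Two bonds are new in it: C2-C3 forms, and N4-C1 forms. The hydroxyl carbon is thus joined to the unsubstituted end of the alkyne, and the terminal nitrogen to the methyl-bearing end. In the drawings the triple bond C1-C3 drops to a double bond, and the double bond N5-N4 drops to a single bond. The reacting atoms C1, C3, C2, N5 and N4 are the same five that make up the ring at the transition state.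

A drawing gives no heights and no timing, so several things are open. How high is the barrier? Where on the path does the transition state lie? How far has each of the two new bonds come at a given point? Does the path hold any resting place between the two ends?

Before any number can be trusted, its meaning has to be fixed. For the energies, energies are given in electronic energy at B3LYP-D3(BJ)/def2-SVP in the gas phase, unless something else is named, and a barrier is counted from the complex of the two partners. For the bonds, the bond orders are of Wiberg's kind, in the IAO basis.

The height is the first thing to ask for. The calculation gives an 8.2 kcal/mol barrier in electronic energy above the complex of the two partners at B3LYP-D3(BJ)/def2-SVP in the gas phase. A sceptic asks for a second opinion on the same geometry, and it comes out as a 9.4 kcal/mol barrier in electronic energy above the complex of the two partners at ωB97M-V/def2-TZVP//B3LYP-D3(BJ)/def2-SVP in the gas phase.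

Next, the place of that summit. According to the calculation, the transition state comes at 27% of the stretch of the path in which the bonds change. Read through the bonds, judged by how far the bond changes have come, the transition state is early.

Is there a stop along the way? The calculation finds that the path has a single stage.

Now the two new bonds, each on its own count. For the carbon-carbon contact, C2-C3 is half changed at 43% of the stretch of the path in which the bonds change. For the nitrogen-carbon contact, N4-C1 is half changed at 50% of that stretch.

What does the molecule look like in the middle of the stretch? The things to look at are the two closing distances, their bond orders and the energy beside them: at 50% of the stretch of the path in which the bonds change the electronic energy at B3LYP-D3(BJ)/def2-SVP in the gas phase is -3.3 kcal/mol above the complex of the two partners, with C2-C3 at 2.01 Å (bond order 0.62), N4-C1 at 2.08 Å (0.57).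

What remains is the product end. There the question is which lengths and bond orders the two ring bonds settle at, and where the energy stands once the ring is closed: at 99% of that stretch the energy is -61.7 kcal/mol, with C2-C3 at 1.55 Å (bond order 0.98), N4-C1 at 1.43 Å (1.05).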